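The forecaster had the drawn structures in front of it, along with the bonds that change, the level and the medium. It had no length and no energy from the calculation. The reaction it saw was `C1C(CCCC1)c1cc(cc(C2CCCCC2)c1O)[S:6][CH:8]CCCC.O(C(=O)[CH:1]=[CH2:9])C>>C1CCC(c2cc(cc(c2O)C2CCCCC2)[S:6][C@H:8](CCCC)[CH2:9][CH:1]C(=O)OC)CC1`. The change drawn is an attack of a carbon radical on an alkene that carries an acceptor group.

On the drawing, C8 carries the radical, with a butyl chain on one side and S6 on the other. S6 links C8 to a benzene ring that bears a hydroxyl group and two cyclohexyl groups. In the other reactant, C9 is the unsubstituted end of the alkene and C1 carries the ester group. In the product, C8-C9 forms, C9-C1 falls to a single bond and the radical centre is drawn on C1.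

The forecaster reasoned that the sulfur lone pair would stabilise the radical at C8 and make it nucleophilic. It expected this stabilisation to cost driving force and to raise the barrier compared with a simple alkyl radical. The forecaster thought that partial charge transfer from the radical to the acrylate would lower the barrier again. The forecaster judged that the transition state would be early. It expected a transition state somewhat less early than for a reactive alkyl radical, given the stabilised radical at C8. From this it guessed a length for the forming bond C8-C9. For the energy, the forecaster pictured the acrylate held by attraction against the large aryl sulfide. The forecaster reasoned that part of this attraction would be lost at the transition state. It expected that loss to add a penalty on top of an intrinsic value.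

Now to the calculation. Behind the geometries and energies stands the neural network potential OrbMol v2. Before any energy, one convention: gas-phase electronic energy is meant, counted from the complex of the two partners.

For this addition the calculation gives a barrier that comes to 3.9 kcal/mol. The blind forecast of 10.5 kcal/mol for the barrier lies 6.6 kcal/mol over the calculated value. The step as a whole carries a -20.2 kcal/mol reaction energy between the minima at either end. The barrier starts from one arrangement and conformer of the partners, and a lower one may exist.

The geometry comes next, one picture beside another. For the alkene bond, the optimised structures have a C9-C1 length of 1.33 Å at the start of the path, a C9-C1 distance of 1.36 Å at the transition state and a C9-C1 distance of 1.48 Å in the path's last minimum. Beside the sulfur, the same structures show C8-S6 of length 1.73 Å at the start of the path, a C8-S6 distance of 1.74 Å at the transition state and a C8-S6 distance of 1.85 Å at the end of the path.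

The new bond remains to be looked at. The product has C8-C9 measuring 1.55 Å in the path's last minimum. The saddle point has C8-C9 of length 2.24 Å at the saddle. The guess of 2.29 Å for C8-C9 is 0.05 Å longer than the calculated value. The potential stands in for ωB97M-V/def2-TZVPD.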